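`Fc1c(F)c(F)c([N:2]=[N+:5]=[N-:7])c(F)c1F.C[C:4]1=[CH:8]C1`

How high is the barrier when an azide meets methylcyclopropene, and what happens to it when the isopropyl group on N2 gives way to a pentafluorophenyl group?

Let us begin with the drawings. The pentafluorophenyl reaction is `Fc1c(F)c(F)c([N:2]=[N+:5]=[N-:7])c(F)c1F.C[C:4]1=[CH:8]C1>>C[C@@:4]12C[C@@H:8]1[N:2](c1c(F)c(F)c(F)c(F)c1F)[N:5]=[N:7]2`, and the isopropyl reaction is `CC(C)[N:2]=[N+:5]=[N-:7].C[C:4]1=[CH:8]C1>>CC(C)[N:2]1[N:5]=[N:7][C@@:4]2(C)C[C@@H:8]12`. In each, the azide chain runs N2, N5, N7. The group that varies sits directly on N2, an atom that gains a bond. On the alkene, C4 carries the methyl group and C8 carries a hydrogen. Two bonds form, N2-C8 and N7-C4. The double bond C8-C4 drops to a single bond, and so does N2-N5. The product holds a five-membered ring of N2, N5, N7, C4 and C8.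

From these structures one would expect the barrier to depend on the electron demand of the azide. The forecaster reasoned that the alkene would feed electrons into the low-lying empty orbital of the azide. It reasoned that a more electron-poor azide should bring that orbital closer to the filled orbital of the alkene. The isopropyl group was thought to be a weak donor that would leave the accepting orbital relatively high. The five fluorines and the conjugation with the ring should pull the frontier orbitals of the pentafluorophenyl azide down. The forecaster expected the pentafluorophenyl member to have the lower barrier, and it expected a clear gap between the two.

Throughout, energies are given in electronic energy at ωB97M-V/def2-TZVP//B3LYP-D3(BJ)/def2-SVP in the gas phase and a barrier is counted from the separated molecules, unless something else is named. The blind forecast that the pentafluorophenyl member would have the lower barrier holds: the barrier in electronic energy above the separated molecules at ωB97M-V/def2-TZVP//B3LYP-D3(BJ)/def2-SVP in the gas phase for the isopropyl member, 15.5 kcal/mol, is higher than that for the pentafluorophenyl member, 13.1 kcal/mol. On the size of the gap, the blind forecast of 3.5 kcal/mol for the gap by which the pentafluorophenyl member would lie below the other, both barriers taken in electronic energy above the separated molecules at ωB97M-V/def2-TZVP//B3LYP-D3(BJ)/def2-SVP in the gas phase, came out 1.1 kcal/mol too large, which counts as a hit. Across the swap on N2, the barrier in electronic energy above the separated molecules at ωB97M-V/def2-TZVP//B3LYP-D3(BJ)/def2-SVP in the gas phase of the pentafluorophenyl member lies 2.4 kcal/mol below that of the isopropyl member.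

Now look at the two transition states. The varied group stands on N2. The bond to ask about next is N2-C8, which forms at that atom. The optimised structures have an N2-C8 distance of 2.26 Å at the transition state of the pentafluorophenyl member and an N2-C8 distance of 2.23 Å at the transition state of the isopropyl member.

What about the other end of the azide, and the progress of each bond? For what comes next, bond orders are Wiberg bond orders in the IAO basis, at B3LYP-D3(BJ)/def2-SVP. Here, the two members are about the same in the N7-C4 distance, the share of its change in bond order that N2-C8 has made and the share of its change in bond order that N7-C4 has made, all at the transition state. Within the pentafluorophenyl member, N2-C8 at the transition state of the pentafluorophenyl member, 2.26 Å, and N7-C4, 2.25 Å, are about the same. For the other member, N2-C8 and N7-C4 are about equally far along at the transition state of the isopropyl member. The transition state is early in both members.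

Where does the step end? At the product side, the reaction energy in electronic energy between the separate, relaxed molecules of the two sides at ωB97M-V/def2-TZVP//B3LYP-D3(BJ)/def2-SVP in the gas phase for the isopropyl member, -54.4 kcal/mol, and that for the pentafluorophenyl member, -55.2 kcal/mol, are about the same. Finally, for a second pair of barriers, the barrier in electronic energy above the separated molecules at B3LYP-D3(BJ)/def2-SVP in the gas phase for the pentafluorophenyl member, 7.6 kcal/mol, is lower than that for the isopropyl member, 9.9 kcal/mol.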